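The question is how high the barrier of the step below stands and what its transition state looks like. The forecaster could see the structures, the two bonds that break, the level and the medium; it could see no number of the calculation. The step as drawn is `CO[C:7]1=[CH:2][C@@H:6]2[CH:1]=[CH:11][C@@:9]1(C)[O:3][C:5]2=O>>CO[c:7]1[c:9](C)[cH:11][cH:1][cH:6][cH:2]1.O=[C:5]=[O:3]`.

As drawn, from left to right, this step is a retro-Diels-Alder loss of carbon dioxide from the bicyclic adduct of a 2-pyrone and an alkyne.

In the reactant, C9 carries a methyl group and is bonded to O3, to C7 and to C11. C7 carries the methoxy group and is double-bonded to C2. C6 is bonded to C2, to C1 and to the carbonyl carbon C5, and C1 is double-bonded to C11. O3 and C5 form the lactone bridge across the carbon ring. C6-C5 and C9-O3 break, O3 and C5 leave as carbon dioxide, and the six ring carbons remain as the ring of `COc1ccccc1C`.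

From the structures, C9-O3 should be the more advanced of the two breaking bonds. The forecaster reasoned, mistakenly, that positive character developing at the quaternary carbon C9 would spread into the enol ether at C7; in fact C7 is the middle carbon of an allyl unit, so the charge can spread to C2 but not onto C7 or into its methoxy group. It argued that C6-C5 should trail. C5 should be only partly flattened toward its linear final shape at that point. The forecaster concluded that the transition state should be asynchronous and that the carbon-oxygen distance should be clearly longer than the carbon-carbon distance. The forecaster judged the driving force to be very large, and it reasoned that the transition state should come early. The product ring should make its stabilization felt early in the bond stretching. Both bonds would then be stretched beyond their normal lengths and still short of severed. From its mistaken premise about C7, the forecaster reasoned that the methoxy group would lower the barrier by stabilizing the polarized cleavage of the carbon-oxygen bond.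

Now to the optimised structures, beginning with the two bonds that break. The reactant has a C6-C5 distance of 1.55 Å at the reactant end of the path, and the saddle point shows a C6-C5 distance of 1.72 Å at the transition state. The forecast of 2.05 Å for C6-C5 came out 0.33 Å too long. The carbon-oxygen bond appears in the reactant with a C9-O3 distance of 1.48 Å at the reactant end of the path, and the saddle point shows a C9-O3 distance of 1.96 Å at the transition state. The forecast of 2.30 Å for C9-O3 came out 0.34 Å too long.

Charges are IAO charges and bond orders are Wiberg bond orders in the IAO basis, at B3LYP-D3(BJ)/def2-SVP. Next comes how far each bond has changed. The two breaking bonds stand at the saddle point as C6-C5 with a bond order of 0.68 at the transition state and C9-O3 with a bond order of 0.42. Inside the ring, the two bonds drawn double in the reactant show C1-C11 with a bond order of 1.71 and C2-C7 with a bond order of 1.64. Within the departing bridge, the calculation has O3-C5 with a bond order of 1.39. In terms of progress, C6-C5 stands at 25% of its change in bond order, and C9-O3 stands at 51% of its change in bond order. On average the two breaking bonds stand at 38% of their change in bond order, with a synchronicity of 0.65 at the transition state. The blind forecast that the transition state would be early holds: this is an early transition state. The path has a single stage.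

Now the energies. Unless something else is named, an energy here is a free energy (harmonic, 1 atm) at ωB97M-V/def2-TZVP on geometries from B3LYP-D3(BJ)/def2-SVP in the gas phase, and a barrier is counted from the minimum at the reactant end of the path. The balance of the whole step is a -49.8 kcal/mol reaction energy in free energy (harmonic, 1 atm) between the minima at the two ends of the path at ωB97M-V/def2-TZVP//B3LYP-D3(BJ)/def2-SVP in the gas phase. For the climb itself, keeping the structures of the saddle point and of the minima on both sides as B3LYP-D3(BJ)/def2-SVP gave them, the barrier in free energy (harmonic, 1 atm) above the minimum at the reactant end of the path in the gas phase is 11.6 kcal/mol at B3LYP-D3(BJ)/def2-SVP, 15.3 kcal/mol at PBE0-D3(BJ)/def2-SVP, 17.0 kcal/mol at ωB97X-D/def2-SVP, 15.3 kcal/mol at ωB97X-D/def2-TZVP and 16.8 kcal/mol at ωB97M-V/def2-TZVP. The blind forecast of 24.0 kcal/mol for the barrier in free energy (harmonic, 1 atm) above the minimum at the reactant end of the path at ωB97M-V/def2-TZVP//B3LYP-D3(BJ)/def2-SVP in the gas phase came out 7.2 kcal/mol too high.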